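`[H]/[C-:1]=[O+:6]\[H].CO[CH:2](N)O`

In step 1 C1-H2 and C2-C1 form and C2-H2 breaks. What that leaves behind is one molecule where there were two, so it is worth drawing both reactants with care. The one-carbon reactant is `[H]/[C-:1]=[O+:6]\[H]`: C1 carries one hydrogen and a formal negative charge, O6 carries one hydrogen and a formal positive charge, and the two atoms are drawn with a double bond between them. The partner is `[CH3:8]O[CH:2](N)O`. Its central carbon, C2, bears four different things: an amino group, a hydroxyl group, a methoxy group and the hydrogen H2.

Set the product beside them. It is `[CH3:8]O[C:2](N)(O)[CH2:1][OH:6]`. No atom is lost between the two sides: every atom of both reactants is found in this one molecule. C2 keeps its amino, hydroxyl and methoxy groups, but where H2 stood there is now C1, and the former H2 is found on C1. In the product C1 has two hydrogens, the oxygen O6 and C2 as neighbours: a hydroxymethyl group. The formal charges are gone, and C1-O6 drops to a single bond. Read as a drawing, C1 stands in the product between the two atoms of C2-H2, the bond that breaks.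

What does the saddle point of this step look like? Three of the four atoms whose bonds change, C1, C2 and H2, form a ring there, and the changing bond to O6 lies outside that ring. Where is H2 in the ring, nearer to C2 or to C1? And how close have the two carbons come? The optimised geometry has lengths of 1.22 Å for C1-H2 and 2.37 Å for C2-C1 and 1.41 Å for C2-H2 at the saddle point of step 1. How much bonding goes with those distances? A word on the yardstick: the bond orders are of Wiberg's kind, in the IAO basis and the charges are IAO charges, at B3LYP-D3(BJ)/def2-SVP on the data set's geometries. The calculation finds a bond order of 0.61 for C1-H2 at the saddle point of step 1, a bond order of 0.40 for C2-C1 and a bond order of 0.33 for C2-H2. For the bond outside the ring it gives a bond order of 1.17 for C1-O6.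

Now a note on what the labels are worth from here on. Our convention, and no finding, settles which of several like atoms carries a label into the next step; apart from that an atom keeps its label through the whole chain.

The reactant of the second step is `[CH3:8]O[C:2](N)(O)[CH2:1][OH:6]`, alone. Two parts of it matter now. One is the hydroxymethyl carbon C1 on C2. The other is the methoxy carbon C8, which is tied to C2 by an oxygen and carries three hydrogens, one of them named H8. In step 2 C1-H8 and C2-C8 form and C8-H8 and C2-C1 break. The atoms whose bonds change are C1, H8, C8 and C2, and at the saddle point they form a ring of four atoms. Where does H8 stand between C8 and C1, and how wide apart are C2 and its two carbon partners? The geometry shows lengths of 1.35 Å for C1-H8 and 2.34 Å for C2-C8 and 1.46 Å for C8-H8 and 2.51 Å for C2-C1 at the saddle point of step 2. In bond orders the forming pair comes out as a bond order of 0.52 for C1-H8 and a bond order of 0.19 for C2-C8. The breaking pair has a bond order of 0.43 for C8-H8 and a bond order of 0.23 for C2-C1.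

Here the count of molecules turns the other way: one reactant, two products. One product is `N[C:2]1(O)[CH2:8]O1`, which contains a three-membered ring of two carbons and one oxygen. The new bond C2-C8 closes that ring, with the former methoxy oxygen as its third member; the amino and hydroxyl groups remain on C2. The second molecule is `[CH3:1][OH:6]`, methanol: in it C1 is bonded to the former H8 and to O6, and it is no longer bonded to C2. From the first structure to the last, by the labels: C1-H2, C1-H8 and C2-C8 are there at the end and were not at the start; C2-H2 and C8-H8 were there at the start and are not at the end; C2-C1 forms and breaks again on the way.

What does each of these two steps cost, and where does the product of the first step lie between them?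

What is given here are electronic energies, without zero-point or thermal corrections, at B3LYP-D3/TZVP in the gas phase, and a barrier counts from the side before its step, each molecule optimised on its own. The energies are the RGD1 data set's own, at B3LYP-D3/TZVP; the set tied each saddle point to its reaction by a trained classifier and reports no path followed from any of them at a DFT level; bond orders and charges are ours, at B3LYP-D3(BJ)/def2-SVP on its geometries. We have joined these steps, which the data set holds as separate entries: one entry's product is the next entry's reactant, and its energies in the two entries agree within 0.05 kcal/mol. The numbers do not say that a molecule would take this road. Step by step, in kcal/mol from the starting molecules, a minus sign for below: barrier 8.8, saddle point 8.8, product -71.0; barrier 84.8, saddle point 13.8, products -39.9.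

The next points are about the product of the first step and about the heights of this road. From the product of step 1 the way back is lower than the way on: 79.8 kcal/mol back over step 1's saddle point, 84.8 kcal/mol on over step 2's. The highest point of this chain is the saddle point of step 2, 13.8 kcal/mol above the starting molecules. And at its close, this chain ends 39.9 kcal/mol below the starting molecules.

What is left concerns the second step alone: how its height is made up and what it means for the chain. The saddle point of step 2 lies 13.8 kcal/mol above the starting molecules: the product of step 1 lies 71.0 kcal/mol below the starting molecules, and step 2's barrier of 84.8 kcal/mol comes on top of that. The largest rise of this chain, 84.8 kcal/mol, runs from the product of step 1 to the saddle point of step 2. Step 2 has the largest barrier, 84.8 kcal/mol, which is also the largest rise to any later saddle point: judged by electronic energy, it is the slowest step of this chain.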